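`[Cl:6][C:2][Cl:9].FC(F)(F)[C:3]#[C:8]C1CCC1`

Look first at what sits on the triple bond. C3 carries the trifluoromethyl group and C8 carries the cyclobutyl ring, and you see C3 and C8 joined to each other by that triple bond. The other partner is a single carbon, C2, bearing Cl6 and Cl9 and nothing more. Here is the step as drawn: `[Cl:6][C:2][Cl:9].FC(F)(F)[C:3]#[C:8]C1CCC1>>FC(F)(F)[C:3]1=[C:8](C2CCC2)[C@:2]1([Cl:6])[Cl:9]`. The step drawn here, read from left to right, is an addition of a singlet carbene to an alkyne (a cyclopropene forms). You can read the new bonds straight off the drawing: C2-C3 forms, C2-C8 forms, and a ring closes through C2, C3 and C8.

What would you make of this with no calculation at hand? A blind forecaster reasoned that the trifluoromethyl group would make C3 the poorer site for an electrophilic carbene. It expected the carbene to approach the cyclobutyl end at C8 first. The C2-C8 bond should then run ahead of the C2-C3 bond. The forecaster pictured both bonds closing in one stage through one transition state, with no intermediate. The forecaster argued that an alkyne should be less nucleophilic than an alkene. It expected the trifluoromethyl group to push the barrier up further, and it expected the alkyl group to compensate in part. The forecaster judged that two strong sigma bonds would replace one pi bond, and it concluded that the step should be strongly exothermic. It inferred an early transition state.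

Now follow the path. Unless something else is named, an energy here is an electronic energy at B3LYP-D3(BJ)/def2-SVP in the gas phase, and a barrier is counted from the complex of the two partners. For the bonds, the bond orders are of Wiberg's kind, in the IAO basis and the charges are IAO charges. Keep your eye on C2 and its distances to C3 and C8: at 3% of the stretch of the path in which the bonds change the electronic energy at B3LYP-D3(BJ)/def2-SVP in the gas phase is 2.0 kcal/mol above the complex of the two partners, with C2-C3 at 2.86 Å (bond order 0.07), C2-C8 at 2.61 Å (0.07).

Where does the transition state lie? The transition state comes at 29% of the stretch of the path in which the bonds change. As for its position, the blind forecast that the transition state would be early holds: judged by how far the bond changes have come at the transition state, 24% on average (under 40% early, over 60% late), the transition state is early; the per cent of the stretch says where it lies on the way, which is another measure.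

How high is the climb? The calculation finds a barrier of 8.1 kcal/mol in electronic energy above the complex of the two partners at ωB97M-V/def2-TZVP//B3LYP-D3(BJ)/def2-SVP in the gas phase. Beside it stands a barrier of 4.2 kcal/mol in electronic energy above the complex of the two partners at B3LYP-D3(BJ)/def2-SVP in the gas phase. The blind forecast of 9.0 kcal/mol for the barrier in electronic energy above the complex of the two partners at B3LYP-D3(BJ)/def2-SVP in the gas phase lies 4.8 kcal/mol over the calculated value.

Now the sequence: the blind forecast that C2-C8 would change before C2-C3 along the path has the numbers leaning for it: they put C2-C8 ahead, though not by enough on every measure for a firm call. The forecast that the path would run in one stage holds: along the path the bonds change in one stage.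

Look again at C2-C3 and C2-C8: at 98% of the stretch of the path in which the bonds change the electronic energy at B3LYP-D3(BJ)/def2-SVP in the gas phase is 46.6 kcal/mol below the complex of the two partners, with C2-C3 at 1.65 Å (bond order 0.87), C2-C8 at 1.45 Å (1.01). At 98% of that stretch the path is not yet at its end: the energy there lies 19.7 kcal/mol above the minimum at the product end of the path. The calculation gives a -66.3 kcal/mol reaction energy in electronic energy between the minima at the two ends of the path at B3LYP-D3(BJ)/def2-SVP in the gas phase.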